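Reading off the drawn structures first. In `CO[C:8](C)=[C:5]=O`, C8 carries a methoxy group and a methyl group and is doubly bonded to C5, and C5 is doubly bonded to an oxygen of its own. In `FC(F)(F)[CH:7]=[O:3]`, C7 carries a trifluoromethyl group and one hydrogen and is doubly bonded to O3. Neither partner has a formal charge. The whole step is `CO[C:8](C)=[C:5]=O.FC(F)(F)[CH:7]=[O:3]>>CO[C@@:8]1(C)[C:5](=O)[O:3][C@@H:7]1C(F)(F)F`. The product `CO[C@@:8]1(C)[C:5](=O)[O:3][C@@H:7]1C(F)(F)F` has a four-membered ring with one oxygen in it. Two bonds form: C8-C7 and C5-O3. C8-C5 drops to a single bond, and C7-O3 drops to a single bond. C8 keeps its methoxy and methyl groups and C7 keeps its trifluoromethyl group and hydrogen, so those groups end up on neighbouring ring atoms. C5 ends up bonded to O3 and to its carbonyl oxygen.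

What would one expect from these groups? The forecaster reasoned that the methoxy oxygen would push electron density toward C8 and make C8 strongly nucleophilic, but that reason is mistaken: the methoxy group pushes π density toward the far carbon, C5, and C8 owes its nucleophilic character to the ketene oxygen. It reasoned that the trifluoromethyl group would pull electron density away from C7 and leave O3 a poor nucleophile. The natural match would then be C8 attacking C7. The forecaster expected C8-C7 to form first; it expected O3 to swing round onto C5 only afterward. A charge-separated arrangement would stand in between, with an acylium-like C5 and an alkoxide-like O3. The forecaster concluded that the path would run in two stages. It judged that the transition state would be central. The carbon-carbon bond should be partly formed there, and the carbon-oxygen bond should have barely begun. The forecaster expected a barrier lower than for unactivated couplings of this kind because both partners would be activated in complementary ways.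

So to the path, from the reactant end to the product end. Energies are given in electronic energy at B3LYP-D3(BJ)/def2-SVP in the gas phase, unless something else is named, and a barrier is counted from the complex of the two partners. By bond order is meant the Wiberg bond order in the IAO basis, by charge the IAO charge.

The thing to look at is the pair of new bonds, C8-C7 and C5-O3, at the top of the climb. Where does the transition state lie? The transition state lies at 27% of the stretch of the path in which the bonds change. What do the two new bonds look like at that spot? 27% into the stretch of the path in which the bonds change, the electronic energy at B3LYP-D3(BJ)/def2-SVP in the gas phase stands at 16.1 kcal/mol above the complex of the two partners; C8-C7 is 2.20 Å long (bond order 0.30), C5-O3 is 2.15 Å long (0.22).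

And how high is that spot? The climb comes out as a barrier in electronic energy above the complex of the two partners at B3LYP-D3(BJ)/def2-SVP in the gas phase that comes to 16.1 kcal/mol. Beside it stands a barrier in electronic energy above the complex of the two partners at ωB97M-V/def2-TZVP//B3LYP-D3(BJ)/def2-SVP in the gas phase that comes to 18.1 kcal/mol. The blind forecast of 14.0 kcal/mol for the barrier in electronic energy above the complex of the two partners at B3LYP-D3(BJ)/def2-SVP in the gas phase was 2.1 kcal/mol too low. On where the saddle point sits, the blind forecast that the transition state would be central does not hold: judged by how far the bond changes have come, the transition state is early.

Next, follow each new bond on its own past the saddle point. Do C8-C7 and C5-O3 change together or one after the other? C8-C7 is half changed at 39% of the stretch of the path in which the bonds change, and C5-O3 is half changed at 44% of that stretch. As for the sequence, the blind forecast that C8-C7 would change before C5-O3 along the path has the numbers leaning in its favour: they put C8-C7 ahead, though not by enough on every measure for a firm call. The forecast that the path would run in two stages does not hold: along the path the bonds change in one stage.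

One stop remains, at the product end of the path, with the same two bonds in view: 98% into the stretch of the path in which the bonds change, the electronic energy at B3LYP-D3(BJ)/def2-SVP in the gas phase stands at 28.4 kcal/mol below the complex of the two partners; C8-C7 is 1.58 Å long (bond order 0.89), C5-O3 is 1.40 Å long (0.96).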